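Take `N(C[C:4]#[CH:6])C(c1c(c2c(n(c1=O)Cc1ccccc1)ccs2)O)=O.[N+:2](=[N:3]C1CCCCC1)=[N-:9]>>c1cc2n(Cc3ccccc3)c(c(c(O)c2s1)C(NC[c:4]1[cH:6][n:9][n:2][n:3]1C1CCCCC1)=O)=O`: the bonds that have to be made are C6-N9 and C4-N3, and no bond is drawn as broken. The drawing shows a cycloaddition of an azide to a terminal alkyne that gives the 1,5-triazole. What has to be known about the atoms involved? C6 is the terminal alkyne carbon and bears a hydrogen. C4 is its neighbour and bears the methylene group that joins the amide nitrogen of the substrate. In the cyclohexyl azide, N3 bears the cyclohexyl ring, N2 is the central nitrogen of the chain and N9 is the terminal one. The product carries a five-membered ring. In it the methylene group and the cyclohexyl ring stand on neighbouring atoms, C4 and N3, and the hydrogen stands on C6, next to N9. Beside the new bonds stand C6-C4, the triple bond of the substrate, and N3-N2 and N2-N9, the bonds of the azide chain. The fused ring system with its hydroxyl and benzyl groups lies beyond the amide and holds none of the reacting atoms.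

Several things are open. At the transition state, how close are the two pairs of atoms, and is one pair closer than the other? How much bond is there between them, and how much of the triple bond and the azide chain remains? Does charge move between the partners, and in which direction? How high is the barrier, and where does the step finish? OrbMol v2 (a neural network potential) provided the structures and energies. The potential imitates ωB97M-V with def2-TZVPD. A small network taught on like steps at the potential's target DFT level corrected both geometries and energies.

Take the distances. C6-N9 at the saddle point, 2.11 Å, is shorter than C4-N3, 2.16 Å. For comparison, the new ring has C6-N9 at 1.36 Å at the end of the path and C4-N3 measuring 1.35 Å at the end of the path.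

What do those distances amount to in terms of bonding? Here GFN2-xTB yielded the Wiberg bond orders and the charges. The two new contacts carry a C6-N9 bond order of 0.29 at the transition state and a C4-N3 bond order of 0.24. What of the triple bond? The alkyne carbons show a C6-C4 bond order of 2.58. And the azide chain? It shows an N3-N2 bond order of 1.48 and an N2-N9 bond order of 2.05.

Which way has charge moved between the partners? The substrate has given up electron density at the saddle point, and the cyclohexyl azide has taken up electron density at the saddle point.

Now the height of the step. Throughout, gas-phase electronic energy is meant, measured from the partners' complex. The reactants face a 23.3 kcal/mol barrier. And where does the step finish? The computation yields a -70.5 kcal/mol reaction energy, between the path's two minima. The barrier starts from one arrangement and conformer of the partners, and a lower one is not ruled out.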